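`O=c1o[cH:9][c:5](-c2ccccc2)[cH:1][cH:6]1.FC(F)(F)[C:2]#[CH:7]>>O=C1O[C@@H:9]2[C:5](c3ccccc3)=[CH:1][C@H:6]1[CH:7]=[C:2]2C(F)(F)F`

`O=c1o[cH:9][c:5](-c2ccccc2)[cH:1][cH:6]1.[CH:7]#[CH:2]>>O=C1O[C@H:9]2[C:5](c3ccccc3)=[CH:1][C@@H:6]1[CH:7]=[CH:2]2`

Each of the two reactions drawn here, read from left to right, is a Diels-Alder reaction of a 2-pyrone with an alkyne.

In both reactions the diene is the same molecule: a six-membered ring of five carbons and one oxygen, with a carbonyl group on a carbon beside the ring oxygen and a phenyl group on C5. C9, bonded to the ring oxygen, and C6, bonded to the carbonyl carbon, are the ends of the diene; C1 and C5 lie between them. The partner in each reaction is an alkyne with a hydrogen on C7. Two bonds form in each reaction, C6-C7 and C9-C2, and none breaks. Within the ring, C5-C9 drops to a single bond, C6-C1 drops to a single bond, and C1-C5 rises to a double bond. The triple bond C7-C2 becomes a double bond.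

The one group that is changed stands on C2: the trifluoromethyl member carries a trifluoromethyl group there, and the hydrogen member a hydrogen atom. C2 is itself a reacting atom, one of the two alkyne carbons that takes a new bond. Each product is a bridged bicycle with C9 and C6 as bridgeheads. Three bridges link them: C5 and C1, C2 and C7, and the ring oxygen with the carbonyl carbon. The group on C2 stays on that carbon, now an alkene carbon bonded to the bridgehead C9.

For either member a barrier is the height above the separated molecules; two barriers that lie 1.0 kcal/mol or less apart count as too close to call; the kind of energy and the medium stay the same throughout: electronic energy, in the gas phase; one set of geometries, from B3LYP-D3(BJ)/def2-SVP, serves both levels.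

At B3LYP/def2-SVP, the trifluoromethyl member has a barrier of 22.4 kcal/mol and the hydrogen member one of 24.8 kcal/mol: the trifluoromethyl member has the lower barrier, by 2.4 kcal/mol.

At B3LYP-D3(BJ)/def2-SVP the calculation gives 12.8 kcal/mol for the trifluoromethyl member and 17.6 kcal/mol for the hydrogen member; the gap is 4.8 kcal/mol, and the lower barrier is the trifluoromethyl member's.

With the change of level the trifluoromethyl member's barrier moves by -9.6 kcal/mol and the hydrogen member's by -7.2 kcal/mol; taken as the hydrogen member's barrier less the trifluoromethyl member's, the gap is +2.4 kcal/mol at B3LYP/def2-SVP and +4.8 kcal/mol at B3LYP-D3(BJ)/def2-SVP, a move of 2.4 kcal/mol.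

For the 533 pairs counted in this class, which 315 reactions make up, barriers move by 9.3 kcal/mol in the median, gaps by 0.9 kcal/mol, each taken without its sign; in eight of ten pairs the gap moves by 2.0 kcal/mol at most; of the 329 pairs whose gap is called at B3LYP/def2-SVP, the order at B3LYP-D3(BJ)/def2-SVP is the same in 238, the reverse in 6 and too close to call in 85; this pair is one of those counted.

As for a further pair of this class, the gap at B3LYP-D3(BJ)/def2-SVP is usually found within 2.0 kcal/mol of the gap at B3LYP/def2-SVP; against a gap's 0.9 kcal/mol, a barrier's own median move is 9.3 kcal/mol: twice as much or more; the 2.0 kcal/mol comes from the spread of the gaps' moves and says nothing of the error of either level.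

This pair's own move of the gap, 2.4 kcal/mol, lies beyond the 2.0 kcal/mol that covers eight cases of ten; and the order stands: the lower barrier is the trifluoromethyl member's at B3LYP/def2-SVP and at B3LYP-D3(BJ)/def2-SVP.

How often such an estimate holds was counted on some computed cases of the class; for further cases it may hold less often.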